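Before trusting any number, take what the drawing settles. The step as drawn is `C[BH-:7](C)[O+:3]=[C:8](C)CC(F)(F)F>>C[B:7](C)[O:3][C@H:8](C)CC(F)(F)F`. On the left, B7 carries two methyl groups and H7 and is bonded to O3, with a negative formal charge on B7 and a positive one on O3. C8 is doubly bonded to O3 and bears a methyl group and a methylene that leads to a trifluoromethyl group. On the right, the former H7 stands on C8, and O3 links B7 to C8 through single bonds. B7-H7 breaks, H7-C8 forms, and C8-O3 drops to a single bond. The step drawn here, read from left to right, is a hydride shift from boron to carbon in the Lewis adduct of a borane and a carbonyl compound.

The drawing stops there. How high is the barrier? Which kind of energy does that figure belong to, and from which zero is it counted? One saddle point can carry several correct figures. The convention comes now: unless something else is named, an energy here is an electronic energy at ωB97M-V/def2-TZVP on geometries from B3LYP-D3(BJ)/def2-SVP in the gas phase, and a barrier is counted from the reactant at its lowest located minimum. On that footing, the saddle point has a barrier in electronic energy above the reactant at its lowest located minimum at ωB97M-V/def2-TZVP//B3LYP-D3(BJ)/def2-SVP in the gas phase that comes to 11.5 kcal/mol.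

Does that figure survive once vibrations enter? Zero-point energy is the vibrational energy that a molecule keeps even in its lowest vibrational state. With that term included, the step has a barrier in electronic energy with zero-point energy above the reactant at its lowest located minimum at ωB97M-V/def2-TZVP//B3LYP-D3(BJ)/def2-SVP in the gas phase that comes to 11.0 kcal/mol. Enthalpy brings the next figure, a barrier in enthalpy above the reactant at its lowest located minimum at ωB97M-V/def2-TZVP//B3LYP-D3(BJ)/def2-SVP in the gas phase that comes to 10.6 kcal/mol. Going from electronic energy to enthalpy at B3LYP-D3(BJ)/def2-SVP in the gas phase moves the barrier, counted from the reactant at its lowest located minimum, by 0.9 kcal/mol, which counts as about the same. What happens at the level of free energy? The harmonic treatment gives a barrier in free energy (harmonic, 1 atm) above the reactant at its lowest located minimum at ωB97M-V/def2-TZVP//B3LYP-D3(BJ)/def2-SVP in the gas phase that comes to 11.6 kcal/mol. How much hangs on the handling of the low modes? With those modes treated after Grimme, the saddle point has a barrier in free energy (low modes after Grimme, 1 atm) above the reactant at its lowest located minimum at ωB97M-V/def2-TZVP//B3LYP-D3(BJ)/def2-SVP in the gas phase that comes to 11.4 kcal/mol. And the standard state? With the other standard state, the harmonic treatment gives a barrier in free energy (harmonic, 1 M) above the reactant at its lowest located minimum at ωB97M-V/def2-TZVP//B3LYP-D3(BJ)/def2-SVP in the gas phase that comes to 11.6 kcal/mol. The same standard state with the Grimme treatment gives a barrier in free energy (low modes after Grimme, 1 M) above the reactant at its lowest located minimum at ωB97M-V/def2-TZVP//B3LYP-D3(BJ)/def2-SVP in the gas phase that comes to 11.4 kcal/mol.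

From where is all this counted? Each figure so far starts at the reactant at its lowest located minimum. The minimum at the reactant end of the path is a starting point of its own, and from it the calculation has a barrier in electronic energy above the minimum at the reactant end of the path at ωB97M-V/def2-TZVP//B3LYP-D3(BJ)/def2-SVP in the gas phase that comes to 11.5 kcal/mol.

Where does the step lead? The path ends with a reaction energy of -42.8 kcal/mol in electronic energy between the minima at the two ends of the path at ωB97M-V/def2-TZVP//B3LYP-D3(BJ)/def2-SVP in the gas phase. It also carries a reaction energy of -42.0 kcal/mol in electronic energy between the minima at the two ends of the path at B3LYP-D3(BJ)/def2-SVP in the gas phase.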